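In `CC(=O)OC[C@H]1[C@H](C)[C@@H:4]2[N:9]=[N:1][C@H:2]1[CH:3]=[N:6]2>>CC(=O)OC[C@H]1[C@H](C)[CH:4]=[N:6][CH:3]=[CH:2]1.[N:1]#[N:9]`, the reacting carbons C2 and C4 each bear one hydrogen. C2 is bonded to the ring carbon that carries the acetoxymethyl group, and C4 to the ring carbon that carries the methyl group. The step drawn here, read from left to right, is a retro-Diels-Alder loss of dinitrogen from the bicyclic adduct of an azine and an alkene.

What is the shape of the reactant? It is a bicycle with C2 and C4 as bridgeheads, linked by three bridges of two atoms each. One bridge is N1 and N9, joined by a double bond, with N1 on C2 and N9 on C4. The second is C3 and N6, also joined by a double bond, with C3 on C2 and N6 on C4. The third is the pair of substituted carbons, joined by a single bond.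

Which bonds break? C2-N1 breaks and N9-C4 breaks. N1 and N9 leave as dinitrogen, with a triple bond between them.

What does the other product contain? It is a single six-membered ring of five carbons and N6. C2-C3 rises to a double bond, C4-N6 rises to a double bond, and N6-C3 drops to a single bond. C2, C3 and C4 each bear one hydrogen in this ring.

On geometries from B3LYP-D3(BJ)/def2-SVP throughout: electronic energies in the gas phase, with barriers from the reactant at its lowest located minimum. 7.4 kcal/mol at B3LYP/def2-SVP, 7.8 kcal/mol at B3LYP-D3(BJ)/def2-SVP: this step's barrier moves by +0.4 kcal/mol between the two. For that change the class's median is +0.3 kcal/mol over 376 steps computed alike; eight of ten lie between +0.1 kcal/mol and +0.6 kcal/mol; this step lies inside that span. A small median move, +0.3 kcal/mol: the allowance is what to mind; take the barrier at B3LYP/def2-SVP of a next step computed alike and add the median of its class; the barrier at B3LYP-D3(BJ)/def2-SVP should lie within 0.3 kcal/mol of that: of the steps counted, eight of ten or more bear that out. Taken as it is, this step's barrier at B3LYP/def2-SVP misses the one at B3LYP-D3(BJ)/def2-SVP by 0.4 kcal/mol; with the median added it reads 7.7 kcal/mol and misses by 0.1 kcal/mol: within the allowance. This step is itself among the 376 steps counted.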